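Notes on this step, starting from the drawing: `CC(=O)c1ccc([C:7]2=[CH:5][C@H:6]3O[C@@H:1]2[CH:8]=[CH:2]3)cc1>>CC(=O)c1ccc(-[c:7]2[cH:5][cH:6]o[cH:1]2)cc1.[CH:2]#[CH:8]`. The one substituent on the reacting skeleton is the aryl group on C7, a benzene ring with an acetyl group para to the link to C7. C5, C6, C1, C8 and C2 each carry one hydrogen. An oxygen bridges C1 and C6. Reading the reactant as a bicycle: C1, C8, C2, C6, C5 and C7 make a six-membered carbon ring, and the oxygen spans that ring across C1 and C6, which gives two five-membered rings sharing the bridge. The carbon ring holds two double bonds, C5-C7 and C8-C2, one on each side of the bridge. C7 has C5 and C1 as ring neighbours, so the aryl group stands next to the bridgehead C1 and two bonds away from the other bridgehead, C6. C8 and C2 bear hydrogens alone.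

Now the right-hand side. The five-membered ring of C7, C5, C6, the oxygen and C1 stays whole and comes off as a furan carrying the aryl group on C7, and C8 and C2 leave as acetylene. Two bonds must break for that: C1-C8 and C6-C2. Both run from a bridgehead into the unsubstituted alkene unit, and C1-C8 has the aryl-bearing carbon as a neighbour at C1, whereas C6-C2 has C5 at C6. No new link between separate atoms forms here; every other change is one of bond order. Read backwards, the step is a Diels-Alder addition of acetylene to a furan. How high is the barrier to this fragmentation?

Energies are electronic, at B3LYP-D3(BJ)/def2-SVP; the barrier is counted from the minimum at the reactant end of the path; each number in a solvent rests on single points at the gas-phase geometries and is set against the gas phase; 0.5 kcal/mol or less counts as about the same. The calculation gives the fragmentation a barrier of 36.8 kcal/mol in the gas phase. In acetonitrile the conductor-like model raises the barrier by 0.1 kcal/mol and SMD raises it by 1.2 kcal/mol: the first counts as about the same as in the gas phase. In toluene the conductor-like model leaves the barrier unchanged to the tenth of a kcal/mol and SMD raises it by 1.6 kcal/mol: the first counts as about the same as in the gas phase. In the conductor-like model the barrier comes out about the same in acetonitrile and in toluene: 0.1 kcal/mol apart. The charges are IAO charges. The labelled atoms are the bridgeheads C1 and C6, the unsubstituted alkene carbons C8 and C2, and the alkene carbons C5 and C7, with C6-C2 and C1-C8 breaking, C6-C5 and C7-C1 gaining double-bond character, C8-C2 rising to a triple bond and C5-C7 dropping to a single bond in the furan as drawn with two double bonds. At the transition state the labelled atoms bear about as much charge, signs aside, as at the reactant end of the path. In every 100 steps computed alike whose labelled atoms bear about as much charge, signs aside, at the transition state, acetonitrile in the conductor-like model lowers the barrier in 48, raises it in 17 and leaves it about the same in 35: this step belongs to the 35 with about the same barrier; in SMD acetonitrile raises this step's barrier.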